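The bonds that have to break in `CC(C)[C:4]1=[CH:3][C@H:9](C)[C:1](=[O:8])[CH2:5]1>>CC(C)[C:4](/[CH:3]=[CH:9]\C)=[CH2:5].[C-:1]#[O+:8]` are C9-C1 and C5-C1, and no bond forms between atoms that start unbonded. Both of these bonds end at the carbonyl carbon C1. The reactant `CC(C)[C:4]1=[CH:3][C@H:9](C)[C:1](=[O:8])[CH2:5]1` is a ketone in a five-membered ring, which runs from C1 through C9, C3, C4 and C5 back to C1. C1 carries the carbonyl oxygen O8, C9 carries a methyl group and a hydrogen and is the stereocentre of the ring, C3 carries a hydrogen, C4 carries the isopropyl group, and C5 is a methylene carbon. The one carbon-carbon double bond of the ring is C3-C4. C9 and C5 each stand between C1 and one end of that double bond. Taking C1 out of the ring leaves C9 and C5 with one open valence each, and the four carbons C5, C4, C3 and C9 remain as an open chain. These four carbons rebond: C9-C3 rises to a double bond, C4-C5 rises to a double bond, and C3-C4 drops to a single bond. The chain is the diene `[CH2:5]=[C:4](/[CH:3]=[CH:9]\C)C(C)C`, with a methylene end at C5, the isopropyl group on C4 and the methyl group on C9. Across the new double bond, C4 and the methyl group stand cis, and C9 is a stereocentre no longer. C1 departs with O8 as carbon monoxide, `[C-:1]#[O+:8]`, in which C1-O8 rises to a triple bond, with a formal negative charge on C1 and a formal positive charge on O8.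

Each number in a solvent rests on single points at the gas-phase geometries, in electronic energy at B3LYP-D3(BJ)/def2-SVP, and is set against the gas phase; the barrier is counted from the minimum at the reactant end of the path; up to 0.5 kcal/mol counts as about the same. The calculation finds a barrier of 57.6 kcal/mol in the gas phase. C1 and O8 stay joined throughout the step as drawn, and they leave as one molecule. Acetonitrile raises the barrier by 2.0 kcal/mol in the conductor-like model and raises it by 3.3 kcal/mol in SMD. Toluene raises the barrier by 1.1 kcal/mol in the conductor-like model and raises it by 2.6 kcal/mol in SMD. Of the two solvents in the conductor-like model, acetonitrile gives the higher barrier, by 0.9 kcal/mol. Charges are IAO charges. The labelled atoms are the ring carbons C1, C3, C4, C5 and C9 and the carbonyl oxygen O8 as drawn, and at them C9-C1 and C5-C1 break, C9-C3 and C4-C5 rise to double bonds, C1-O8 rises to a triple bond, and C3-C4 drops to a single bond. At the transition state the labelled atoms bear 0.41 e less charge, signs aside, than at the reactant end of the path. In every 100 steps computed alike whose labelled atoms bear over 0.10 e less charge, signs aside, at the transition state, acetonitrile in the conductor-like model lowers the barrier in 31, raises it in 33 and leaves it about the same in 36: this step belongs to the 33 with the higher barrier; in SMD acetonitrile raises this step's barrier.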